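Student: Looking only at `C[N+:1]([CH2-:7])=[CH:3]C>>C[N:1]1[CH2:7][C@@H:3]1C`, how high a barrier would somebody guess for this ring closure, and how does that guess compare with the calculation?

Tutor: Let me begin with what the forecaster thought on seeing the two structures. The forecaster pictured the reactant `[CH2-][N+](C)=CC` as a charge-separated species of high energy. It reasoned that the product `C[C@H]1CN1C` would be a neutral closed-shell molecule, and that the step should therefore release a good deal of energy. The forecaster judged that the two methyl groups would do little electronically. From the expected release of energy the forecaster inferred that the climb should be cheap. It thought the cost would come mainly from twisting the two terminal carbons out of conjugation before the new bond could repay anything. The forecaster concluded that the transition state should look like the reactant, with the two terminal carbons expected to stand well apart.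

Before the numbers, here is what anyone can read off the drawing. N1 carries the formal positive charge and a methyl group. It is bonded to C7, the methylene carbon with the formal negative charge, and doubly bonded to C3, which bears a hydrogen and the other methyl group. In the product a three-membered ring holds N1, C7 and C3, no formal charges remain, and C3 is a stereocentre. C3-C7 forms, and that is the one new bond. C3-N1 drops to a single bond.

The data set of Grambow, Pattanaik and Green gives the saddle point and the energies at ωB97X-D3/def2-TZVP: electronic energies in the gas phase, each side as the set optimised it. Ours, at B3LYP-D3(BJ)/def2-SVP on the set's geometries, are the bond orders (Wiberg, IAO basis), the IAO charges and any energy named at that level. The set checked that the motion of the imaginary mode fits the bonds that change, and it reports no path followed down from the saddle point. In the set the step runs the other way round, from the side told here as the product; the barrier at the set's level is counted from the set's own energies of the saddle point and of the side told here as the reactant.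

Now to the geometry at the saddle point, where the reacting atoms form a ring of three atoms. The question to ask is how close the two carbons stand. The optimised structure has C3-C7 measuring 2.05 Å at the transition state, to be set beside C3-C7 measuring 1.48 Å in the product. On that distance, the blind forecast of 2.05 Å for C3-C7 at the transition state was exactly right, which counts as a hit.

Next you can ask how the electrons are shared among the three atoms there. The calculation finds a bond order of 0.63 for C3-C7. The two bonds to nitrogen show a bond order of 1.21 for C7-N1 and a bond order of 1.24 for C3-N1. The charges on the two carbons can be read in pairs. One pair is C7 with a charge of -0.41 e in the reactant and C7 with a charge of -0.31 e at the transition state. The other pair is C3 with a charge of -0.21 e in the reactant and C3 with a charge of -0.07 e at the transition state.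

How far has the new bond come at this one picture? Counted in bond order, C3-C7 has made 38% of its change in bond order. As for the place of the saddle point between the two sides, the blind forecast that the transition state would be early holds: the transition state is early.

That leaves the energies, which is what you asked about. For the step as a whole the set's energies give a reaction energy of -30.2 kcal/mol. The way back from the ring has a 50.4 kcal/mol reverse barrier above the product. In the forward direction the closure has a 20.2 kcal/mol barrier above the reactant. The blind forecast of 13.0 kcal/mol for the barrier was 7.2 kcal/mol too low.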